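In the reaction as drawn, `CC(C)(C)[C@@H:9]1[CH2:7][N:4](C)[C:5]1=O>>C[N:4]=[C:5]=O.CC(C)(C)[CH:9]=[CH2:7]`, a tert-butyl group and one hydrogen stand on C9, C7 carries two hydrogens, a methyl group stands on N4, and a carbonyl oxygen stands on C5. The step drawn here, read from left to right, is a [2+2] cycloreversion of a beta-lactam to an alkene and an isocyanate. The reactant `C[N:4]1[CH2:7][C@@H:9](C(C)(C)C)[C:5]1=O` is a lactam built on one four-membered ring and bears one stereocentre. Within that ring N4 is bonded to C5 and C7, and C9 is bonded to C5 and C7; C9 is the stereocentre. Two bonds break, C9-C5 and C7-N4, and the ring opens into two separate molecules. The fragment holding N4 and C5 is `C[N:4]=[C:5]=O`, methyl isocyanate, a molecule with no ring. The fragment holding C7 and C9 is `[CH2:7]=[CH:9]C(C)(C)C`, a terminal alkene in which C7 is the methylene end and C9 bears the tert-butyl group. C9-C7 rises to a double bond in that alkene, and C9 is a stereocentre in neither product. N4-C5 rises to a double bond in the isocyanate, where N4 has C5 and the methyl carbon as its neighbours. C5 has N4 and the oxygen as its only neighbours, each by a double bond. The geometries come from B3LYP-D3(BJ)/def2-SVP and stay the same at both levels; each reaction energy is taken between the separate, relaxed molecules of the two sides; the comparison is of electronic energies in the gas phase. This step's reaction energy is 20.4 kcal/mol at B3LYP-D3(BJ)/def2-SVP and 13.0 kcal/mol at B3LYP-D3(BJ)/def2-TZVP: a shift of -7.4 kcal/mol. Within the class, over 46 counted steps, the median shift is -6.6 kcal/mol, with eight of ten between -7.4 kcal/mol and -6.4 kcal/mol; this step is among those counted and lies at the lower end of that span. As to a further step of the class, the class's rule gives its reaction energy at B3LYP-D3(BJ)/def2-TZVP as the one at B3LYP-D3(BJ)/def2-SVP less 6.6 kcal/mol, allowing 0.8 kcal/mol (how far the span above reaches from its median); what the margin covers is the shift's spread among the counted steps, not the error of either level. Worked on this step, 20.4 kcal/mol less 6.6 kcal/mol makes 13.8 kcal/mol, where B3LYP-D3(BJ)/def2-TZVP gives 13.0 kcal/mol, a gap of 0.8 kcal/mol, inside the margin.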